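`C[C@@H]1[C@@H]2C[O:8][C@@H:5]2[CH2:6]1`

The bonds to make and break sit among C5, C6 and H5, with O8 bonded to C5: `C[C@@H]1[C@@H]2C[O:8][C@@H:5]2[CH2:6]1>>CC([C@@H]1C[O+:8]=[C-:5]1)[CH3:6]`. What changes in this step is this: a carbon-hydrogen bond forms, a carbon-carbon bond breaks, a carbon-hydrogen bond breaks and a carbon-oxygen single bond becomes a double bond; the class of this step holds steps that start from one molecule, taken from two public data sets and computed anew, that share one pattern of such changes with it. For the class it counts which bonds change and which of them share an atom, nothing else in the molecule; no member has more than 10 non-hydrogen atoms.

Notes to self on the drawing. The reactant is a bicycle of two fused four-membered rings, six ring atoms in all, and the two rings share the bond between C5 and a methine carbon. One ring is all carbon: C5, the methylene C6, a methine carbon carrying the methyl group, and the shared methine carbon. The other ring holds C5, O8, a methylene carbon and the shared methine carbon. C5 is a bridgehead and carries H5. Bond by bond: C6-H5 forms, C5-H5 breaks, C6-C5 breaks, and C5-O8 rises to a double bond. The all-carbon ring is lost with C6-C5. In the product C6 is a methyl group, and with the original methyl group it makes an isopropyl group on the formerly shared carbon. C5 now has O8 and that carbon as its two neighbours, along with a formal negative charge. O8 carries a formal positive charge.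

The two barriers are taken from the minimum at the reactant end of the path; one level serves throughout, B3LYP-D3(BJ)/def2-SVP in the gas phase, for geometries and harmonic frequencies too; in this class one molecule passes through the saddle point. The zero-point energy is the vibrational energy left at absolute zero; the saddle point's share less the starting point's is added to the electronic barrier. In electronic energy the barrier is 67.1 kcal/mol, with zero-point energy 63.2 kcal/mol: this step's correction comes to -3.9 kcal/mol. The class is counted over 199 steps: their median correction is -4.3 kcal/mol, and four in five of them fall between -5.3 kcal/mol and -3.2 kcal/mol; the step told here lies inside that range. With 4.3 kcal/mol taken off, the electronic barrier met the barrier with zero-point energy within 1.1 kcal/mol in at least four of five counted steps; the same serves for a further step of the class. Here: 62.8 kcal/mol with the median correction, 63.2 kcal/mol by the calculation: 0.4 kcal/mol apart, inside the margin.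

How often such an estimate holds was counted on some computed cases of the class; for further cases it may hold less often.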